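Bonds to make in `c1csc([C:2]#[N+:5][O-:1])c1.CCC[C:3]#[N:8]>>CCC[c:3]1[o:1][n:5][c:2](-c2cccs2)[n:8]1`: C2-N8 and O1-C3. No bond is drawn as breaking. On the left, C2 carries the thiophene ring and is triple-bonded to N5, and N5 bears O1, with a formal plus charge on N5 and a formal minus charge on O1. The partner has a propyl chain on C3, and C3 is triple-bonded to N8. On the right, these five atoms belong to one ring. Going round it: C3, O1, N5, C2, N8, and back to C3. The thiophene ring stays on C2 and the propyl chain stays on C3. C2-N5 and N8-C3 are drawn triple on the left, and in the product each is a ring bond.

The step drawn here, read from left to right, is a 1,3-dipolar cycloaddition of a nitrile oxide to a cyano group.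

At the saddle point the reacting atoms form a ring of five atoms as well.

Open questions for these notes. How high is that saddle point above the start? Which number do I quote when someone asks for "the barrier"? Does that number move when the same structures go to another level, and by how much in each case?

A convention comes in here, and I want it written down once: unless something else is named, barriers are counted from the separated molecules and given in electronic energy, in the gas phase, at ωB97M-V/def2-TZVP//B3LYP-D3(BJ)/def2-SVP. This saddle point carries a barrier that comes to 13.5 kcal/mol above the separated molecules, in electronic energy at ωB97M-V/def2-TZVP//B3LYP-D3(BJ)/def2-SVP in the gas phase.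

Now the same structures again, side by side. One set of structures, the saddle point and the minima on both sides as optimised at B3LYP-D3(BJ)/def2-SVP, gives a barrier in electronic energy above the separated molecules in the gas phase of 10.6 kcal/mol at B3LYP-D3(BJ)/def2-SVP, 9.1 kcal/mol at B3LYP-D3(BJ)/6-31G(d), 13.1 kcal/mol at B3LYP-D3(BJ)/def2-TZVP, 12.6 kcal/mol at PBE0-D3(BJ)/def2-TZVP and 13.5 kcal/mol at ωB97M-V/def2-TZVP. Five numbers, one saddle point.

Next come the shifts, each counted from the level that optimised the geometries, one per sentence so I can find them again. To start, in electronic energy in the gas phase, the change from B3LYP-D3(BJ)/def2-SVP to B3LYP-D3(BJ)/6-31G(d)//B3LYP-D3(BJ)/def2-SVP lowers the barrier, counted from the separated molecules, by 1.5 kcal/mol. Then, in electronic energy in the gas phase, the change from B3LYP-D3(BJ)/def2-SVP to B3LYP-D3(BJ)/def2-TZVP//B3LYP-D3(BJ)/def2-SVP raises the barrier, counted from the separated molecules, by 2.5 kcal/mol. Lastly, in electronic energy in the gas phase, the change from B3LYP-D3(BJ)/def2-SVP to PBE0-D3(BJ)/def2-TZVP//B3LYP-D3(BJ)/def2-SVP raises the barrier, counted from the separated molecules, by 2.0 kcal/mol.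

Where does the path lead? The ring is closed at its end.

The step ends on a -44.3 kcal/mol reaction energy between the minima at the two ends of the path, in electronic energy at B3LYP-D3(BJ)/def2-SVP in the gas phase.

The same step shows a -52.1 kcal/mol reaction energy between the minima at the two ends of the path, in electronic energy at ωB97M-V/def2-TZVP//B3LYP-D3(BJ)/def2-SVP in the gas phase.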